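`Clc1ccccc1CC[S@H+:8][SiH2-:6]>>Clc1ccccc1CC[S:8][SiH3:6]`

`COc1cccc(CC[S@@H+:8][SiH2-:6])c1>>COc1cccc(CC[S:8][SiH3:6])c1`

Each of the two reactions drawn here, read from left to right, is a shift of a hydrogen from sulfur to silicon in the Lewis adduct of a silylene with a single thiol molecule, the second half of the insertion into the S-H bond, computed in the gas phase.

The reacting core is the same in the 2-chlorophenyl member and the 3-methoxyphenyl member. Each reactant has a sulfur, S8, that carries a positive formal charge and three substituents: the hydrogen H8, the silicon Si6, and a two-carbon chain that ends in a benzene ring. Si6 carries a negative formal charge and two hydrogens of its own. In both members the S8-H8 bond breaks and the Si6-H8 bond forms, in the same step. H8 thus passes from sulfur to silicon, while Si6 and S8 stay joined as drawn. The group that changes stands on the ring. In the 2-chlorophenyl member a chlorine stands on the ring carbon next to the one that bears the chain; in the 3-methoxyphenyl member a methoxy group stands on a ring carbon separated from that one by a single ring carbon. In each member two methylene carbons and the ring lie between this group and S8, and it stands neither on an atom whose bonds change nor next to one. Each product is a neutral molecule without formal charges: S8 bears the chain and Si6, and Si6 carries three hydrogens, the former H8 among them.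

The geometries come from B3LYP-D3(BJ)/def2-SVP for both levels; the barriers are given in electronic energy, in the gas phase; at 1.0 kcal/mol or less a gap counts as too close to call; both members' barriers are counted from the reactant at its lowest located minimum.

The 2-chlorophenyl member comes to a barrier of 15.0 kcal/mol at B3LYP/def2-SVP, the 3-methoxyphenyl member to one of 18.0 kcal/mol: the 2-chlorophenyl member has the lower barrier, by 3.0 kcal/mol.

The 2-chlorophenyl member's barrier stands at 16.9 kcal/mol and the 3-methoxyphenyl member's at 16.1 kcal/mol at B3LYP-D3(BJ)/def2-SVP; the gap, 0.8 kcal/mol, is too close to call.

The 2-chlorophenyl member's barrier moves by +1.9 kcal/mol from B3LYP/def2-SVP to B3LYP-D3(BJ)/def2-SVP, the 3-methoxyphenyl member's by -1.9 kcal/mol: the gap (the 3-methoxyphenyl member's barrier less the 2-chlorophenyl member's) goes from +3.0 kcal/mol to -0.8 kcal/mol and so moves by 3.8 kcal/mol.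

For the 157 pairs counted in this class, which 136 reactions make up, a single barrier moves by a median of 0.8 kcal/mol, the gap of a pair by a median of 0.8 kcal/mol, signs left aside; eight of ten gaps stay within 2.2 kcal/mol; of the 72 pairs with a called gap at B3LYP/def2-SVP the order is the same at B3LYP-D3(BJ)/def2-SVP for 31, the other way round for 7 and too close to call for 34; the class's count takes in this pair too.

Should a further pair of this class come up, the gap at B3LYP/def2-SVP carries over to B3LYP-D3(BJ)/def2-SVP as it is, within 2.2 kcal/mol in eight cases of ten; the barriers themselves move no further in this class: 0.8 kcal/mol in the median against 0.8 kcal/mol; none of these numbers says how accurate either level is.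

This pair's own move of the gap, 3.8 kcal/mol, lies beyond the 2.2 kcal/mol that covers eight cases of ten; the order of the two is called at B3LYP/def2-SVP and too close to call at B3LYP-D3(BJ)/def2-SVP.

How often such an estimate holds was counted on some computed cases of the class; for further cases it may hold less often.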